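`C[C:3](=[CH2:9])[N-:4][N+:2]#[C:7]c1cccnc1`

A methyl group sits on C3 and a pyridine ring sits on C7 in the step `C[C:3](=[CH2:9])[N-:4][N+:2]#[C:7]c1cccnc1>>C[C:3]1=[N:4][N:2]=[C:7](c2cccnc2)[CH2:9]1`. The step drawn here, read from left to right, is a 1,5-electrocyclisation of an N-vinyl nitrile imine. The reactant is built on an open chain of five atoms, running C9, C3, N4, N2, C7. At one end of that chain, C3 carries the methyl group and is double-bonded to the terminal methylene carbon C9. N4 bears a formal negative charge and links C3 to N2, which bears a formal positive charge and is triple-bonded to C7, the carbon at the other end of the chain. The product is a neutral molecule with a five-membered ring made up of C3, N4, N2, C7 and C9. The one new bond is C7-C9, which joins the two ends of the chain. No bond is lost outright as drawn; the other changes are changes of drawn bond order. C3-C9 drops to a single bond, and N4-C3 rises to a double bond. C7-N2, triple on the reactant side, stands as a double bond on the product side. C9, the terminal methylene carbon of the reactant, is a ring methylene in the product, between C3 and C7. Reaction energies are differences between the reactant and the product, each at its lowest located minimum; all energies are electronic energies in the gas phase; the geometries come from B3LYP-D3(BJ)/def2-SVP and stay the same at both levels. This step's reaction energy is -46.5 kcal/mol at M06-2X/def2-TZVP and -53.0 kcal/mol at ωB97M-V/def2-TZVP: the reaction energy shifts by -6.5 kcal/mol. Over 133 counted steps of this class, the shift has its median at -5.8 kcal/mol; -6.5 kcal/mol to -5.1 kcal/mol holds eight of ten; this step, one of those counted, lies at the lower end of that span. Given a further step of the class, the reaction energy at ωB97M-V/def2-TZVP is estimated as the one at M06-2X/def2-TZVP less 5.8 kcal/mol; the margin is 0.7 kcal/mol, as far as that span reaches from the median; what the margin covers is the shift's spread among the counted steps, not the error of either level. Applied to this step, the rule turns -46.5 kcal/mol into -52.3 kcal/mol (less 5.8 kcal/mol), against -53.0 kcal/mol at ωB97M-V/def2-TZVP, a gap of 0.7 kcal/mol, inside the margin.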